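I start with the step as drawn: `C=C/[CH:1]=[CH:9]\[CH:3]=[CH:6]/[CH2:4]OC(C)C>>C=C[CH2:1]/[CH:9]=[CH:3]\[CH:6]=[CH:4]\OC(C)C`. The forecaster judged at first sight that the two ends of the chain would matter. As drawn, from left to right, this step is a [1,5]-sigmatropic hydrogen shift.

I read the drawing once more, slowly. C4 is a saturated carbon. It carries H4 and the isopropoxy group. C1 is a carbon of a double bond, and it carries the vinyl group. H4-C4 breaks. H4-C1 forms. Between these two carbons the double bonds shift along the chain. C4-C6 rises to a double bond. C3-C9 rises to a double bond. C6-C3 drops to a single bond. C9-C1 drops to a single bond. That settles the bookkeeping, and I move on.

How high is the climb? The forecaster reasoned that the oxygen on C4 would act as a donor. It thought the lone pair could support partial positive character on the carbon losing the hydrogen. It expected this donor to pull the barrier below that of the same shift with no oxygen on the chain.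

Where does the hydrogen stand at the top? The forecaster pictured H4 roughly midway between C4 and C1. It expected both partial bonds to be stretched beyond a normal carbon-hydrogen bond. It reasoned that the oxygen would make C4 a little more willing to release H4. It expected H4-C4 to be marginally shorter than H4-C1. The forecaster concluded that the transition state would lie essentially in the middle of the path.

Now I turn to the calculation, and I fix the terms. Unless something else is named, barriers are counted from the reactant at its lowest located minimum and given in electronic energy, in the gas phase, at ωB97M-V/def2-TZVP//B3LYP-D3(BJ)/def2-SVP. For the climb, the calculation gives a barrier of 37.3 kcal/mol at ωB97M-V/def2-TZVP//B3LYP-D3(BJ)/def2-SVP in the gas phase, in electronic energy, above the reactant at its lowest located minimum. The blind forecast of 30.0 kcal/mol for the barrier in electronic energy above the reactant at its lowest located minimum at ωB97M-V/def2-TZVP//B3LYP-D3(BJ)/def2-SVP in the gas phase came out 7.3 kcal/mol too low. The step as a whole comes to a -2.7 kcal/mol reaction energy at ωB97M-V/def2-TZVP//B3LYP-D3(BJ)/def2-SVP in the gas phase, in electronic energy, between the reactant and the product, each at its lowest located minimum.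

Next I take the geometry, starting at the carbon that gives up the hydrogen. The path opens with an H4-C4 distance of 1.11 Å at the reactant end of the path. The optimised saddle point has an H4-C4 distance of 1.42 Å at the transition state. The forecast of 1.40 Å for H4-C4 came out 0.02 Å too short, which counts as a hit. Now the other carbon, where the saddle point has an H4-C1 distance of 1.50 Å. The forecast of 1.43 Å for H4-C1 came out 0.07 Å too short, which counts as a hit. The path closes with an H4-C1 distance of 1.11 Å at the product end of the path. Side by side at the top, H4-C4 at the transition state, 1.42 Å, is shorter than H4-C1, 1.50 Å.

Lengths are one measure, and I want a second. The bond orders are of Wiberg's kind, in the IAO basis and the charges are IAO charges, at B3LYP-D3(BJ)/def2-SVP. The two bonds to H4 show a bond order of 0.47 for H4-C4 at the transition state and a bond order of 0.41 for H4-C1. H4-C4 has covered 49% of the way to its product bond order. H4-C1 has covered 44% of the way to its product bond order. Along the chain the saddle point shows a bond order of 1.33 for C4-C6 and a bond order of 1.50 for C3-C9. Beside them stand a bond order of 1.42 for C6-C3 and a bond order of 1.31 for C9-C1.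

What does the whole path look like? Along the path the bonds change in one stage. Along the path H4-C4 and H4-C1 change together. The calculation assigns a synchronicity of 0.94 at the transition state. One question remains, and it is where the saddle point stands on the path. On average the two forming and breaking bonds stand at 47% of their change in bond order at the transition state. The blind forecast that the transition state would be central holds: the saddle point is central.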